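Notes on one saddle point, start with the drawing: `CC[N+:8](=[CH2:3])[O-:2].CCOC(=O)C[C:1]#[CH:6]>>CCOC(=O)C[C:1]1=[CH:6][O:2][N:8](CC)[CH2:3]1`. On the left partner, N8 carries the formal plus charge and three groups: an ethyl group, the methylene end C3 by a double bond, and O2, which has the formal minus charge. On the right partner, C6 is the terminal alkyne carbon and bears a hydrogen. C1 is the inner alkyne carbon, and a methylene links it to the ester group, so the ester carbonyl stands one atom away from the reacting carbon. The ethyl ester itself plays no drawn part in the bond changes.

Two bonds form, C3-C1 and O2-C6. C3-N8 drops to a single bond. C1-C6 is drawn triple on the left and double on the right. The product ring has five atoms: C1, C6, O2, N8 and C3, with the ester arm still on C1 and the ethyl group still on N8. The step drawn here, read from left to right, is a 1,3-dipolar cycloaddition of a nitrone to an alkyne.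

The saddle point and the minima on both sides were optimised at B3LYP-D3(BJ)/def2-SVP, and at the saddle point the reacting atoms form a ring of five atoms. Every other level is a single point on those structures. So what is open? How high is the barrier at the geometry's own level, what does each other level give, and how far does each figure lie from the first one?

The setting, unless another is named: electronic energy, B3LYP-D3(BJ)/def2-SVP, the gas phase, with a barrier measured from the separated molecules. The starting figure is a 6.1 kcal/mol barrier in electronic energy above the separated molecules at B3LYP-D3(BJ)/def2-SVP in the gas phase. Now the basis sets, where one single point yields a 5.3 kcal/mol barrier in electronic energy above the separated molecules at B3LYP-D3(BJ)/6-31G(d)//B3LYP-D3(BJ)/def2-SVP in the gas phase. The next one comes to an 11.2 kcal/mol barrier in electronic energy above the separated molecules at B3LYP-D3(BJ)/def2-TZVP//B3LYP-D3(BJ)/def2-SVP in the gas phase. Then the other functionals, beginning with a 4.9 kcal/mol barrier in electronic energy above the separated molecules at PBE0-D3(BJ)/def2-SVP//B3LYP-D3(BJ)/def2-SVP in the gas phase. After that stands an 11.3 kcal/mol barrier in electronic energy above the separated molecules at M06-2X/6-311+G(d,p)//B3LYP-D3(BJ)/def2-SVP in the gas phase. The series closes with a 12.1 kcal/mol barrier in electronic energy above the separated molecules at ωB97X-D/6-311+G(d,p)//B3LYP-D3(BJ)/def2-SVP in the gas phase.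

What about the two ends of the step, taken in the same order? The geometry's own level has a -52.3 kcal/mol reaction energy in electronic energy between the separate, relaxed molecules of the two sides at B3LYP-D3(BJ)/def2-SVP in the gas phase. The basis sets bring a -54.5 kcal/mol reaction energy in electronic energy between the separate, relaxed molecules of the two sides at B3LYP-D3(BJ)/6-31G(d)//B3LYP-D3(BJ)/def2-SVP in the gas phase. Next to it goes a -44.0 kcal/mol reaction energy in electronic energy between the separate, relaxed molecules of the two sides at B3LYP-D3(BJ)/def2-TZVP//B3LYP-D3(BJ)/def2-SVP in the gas phase. Of the other functionals, the calculation has a -59.7 kcal/mol reaction energy in electronic energy between the separate, relaxed molecules of the two sides at PBE0-D3(BJ)/def2-SVP//B3LYP-D3(BJ)/def2-SVP in the gas phase. Then comes a -50.7 kcal/mol reaction energy in electronic energy between the separate, relaxed molecules of the two sides at M06-2X/6-311+G(d,p)//B3LYP-D3(BJ)/def2-SVP in the gas phase. The final entry is a -50.3 kcal/mol reaction energy in electronic energy between the separate, relaxed molecules of the two sides at ωB97X-D/6-311+G(d,p)//B3LYP-D3(BJ)/def2-SVP in the gas phase.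

Back to the barrier, and how far does each level stand from the starting figure? For the first basis set, from B3LYP-D3(BJ)/def2-SVP to B3LYP-D3(BJ)/6-31G(d)//B3LYP-D3(BJ)/def2-SVP the barrier, counted from the separated molecules, moves by 0.8 kcal/mol: the two values count as about the same; both barriers are in electronic energy in the gas phase. For the second, from B3LYP-D3(BJ)/def2-SVP to B3LYP-D3(BJ)/def2-TZVP//B3LYP-D3(BJ)/def2-SVP the barrier, counted from the separated molecules, rises by 5.1 kcal/mol; both barriers are in electronic energy in the gas phase. Turning to the other functionals, from B3LYP-D3(BJ)/def2-SVP to PBE0-D3(BJ)/def2-SVP//B3LYP-D3(BJ)/def2-SVP the barrier, counted from the separated molecules, falls by 1.2 kcal/mol; both barriers are in electronic energy in the gas phase. Next, from B3LYP-D3(BJ)/def2-SVP to M06-2X/6-311+G(d,p)//B3LYP-D3(BJ)/def2-SVP the barrier, counted from the separated molecules, rises by 5.2 kcal/mol; both barriers are in electronic energy in the gas phase. And for the final level, from B3LYP-D3(BJ)/def2-SVP to ωB97X-D/6-311+G(d,p)//B3LYP-D3(BJ)/def2-SVP the barrier, counted from the separated molecules, rises by 6.0 kcal/mol; both barriers are in electronic energy in the gas phase.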